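The forecaster reasoned from `C[C:4](=O)[C:8]1(CC#N)[CH:9]=[CH:5][CH:2]=[CH:7]1>>C[C:4](=O)[C@H:9]1[C:8](CC#N)=[CH:7][CH:2]=[CH:5]1` that the acetyl group should be among the best groups at moving around a ring.

What do the drawn structures say? In the reactant the ring carbon C8 bears two groups: the acetyl group, through its carbonyl carbon C4, and a cyanomethyl group. The ring has five carbon atoms on both sides of the arrow. From C8 it runs through C9, C5, C2 and C7 and back to C8. On the product side the acetyl group stands on C9, which still carries a hydrogen, and C8 keeps the cyanomethyl group. C4-C8 breaks and C4-C9 forms in the same step. C8-C7 and C5-C2 each rise to a double bond, and C9-C5 and C2-C7 each drop to a single bond. The step drawn here, read from left to right, is a [1,5]-sigmatropic shift of an acyl group around a cyclopentadiene ring.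

What would help the acetyl group on its way? The forecaster pictured C4 partly bonded to both C8 and C9 at the transition state. The forecaster reasoned that the carbonyl carbon could take up electron density from the diene fragment into its low-lying carbon-oxygen antibonding orbital. The forecaster reasoned that the carbonyl pi system could also hold a share of the electrons released from the breaking bond.

How high should the climb be? The forecaster concluded that this delocalised transition state should keep the barrier well below what a simple alkyl group would need. The forecaster guessed a figure for that barrier from this reasoning alone.

Where should the transition state stand on the path? The forecaster assumed that the loss of the quaternary centre at C8 would make the product more stable than the reactant. The forecaster concluded that the transition state should come early for that reason. The forecaster judged that C4-C8 would be stretched at that point and still shorter than C4-C9. The forecaster guessed a length for each of these bonds.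

What does the calculation find for the climb? Here the level is ωB97M-V/def2-TZVP//B3LYP-D3(BJ)/def2-SVP in the gas phase, energies are told in electronic energy and a barrier is measured from the reactant at its lowest located minimum, save where something else is named. It yields a 22.1 kcal/mol barrier at ωB97M-V/def2-TZVP//B3LYP-D3(BJ)/def2-SVP in the gas phase, in electronic energy, above the reactant at its lowest located minimum. The blind forecast of 18.0 kcal/mol for the barrier in electronic energy above the reactant at its lowest located minimum at ωB97M-V/def2-TZVP//B3LYP-D3(BJ)/def2-SVP in the gas phase was 4.1 kcal/mol too low.

What kind of point lies at the top of that climb? The optimised structure has a single imaginary frequency of 509i cm-1. In that motion, C4-C9 makes up 52% of the stretching of the two forming and breaking bonds in the imaginary mode, and C4-C8 makes up 48% of the stretching of the two forming and breaking bonds in the imaginary mode. Along the path the bonds change in one stage.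

How long are the bonds at the acetyl carbon there? For the breaking bond, the path opens with a C4-C8 distance of 1.56 Å at the reactant end of the path and arrives at a C4-C8 distance of 1.93 Å at the transition state. The forecast of 2.05 Å for C4-C8 was 0.12 Å too long, which counts as a hit. The new bond has a C4-C9 distance of 1.55 Å at the product end of the path, and the saddle point itself shows a C4-C9 distance of 1.92 Å at the transition state. The forecast of 2.20 Å for C4-C9 was 0.28 Å too long. C4-C9 at the transition state, 1.92 Å, and C4-C8, 1.93 Å, are about the same.

How far have the bonds come at this point, and where does that put the transition state? By bond order is meant the Wiberg bond order in the IAO basis, by charge the IAO charge, at B3LYP-D3(BJ)/def2-SVP. The acetyl carbon shows a C4-C9 bond order of 0.42 at the transition state and a C4-C8 bond order of 0.41. Around the ring stand a C8-C7 bond order of 1.31 and a C5-C2 bond order of 1.42. Beside them the ring shows a C9-C5 bond order of 1.35 and a C2-C7 bond order of 1.44. Measured against the two ends of the path, C4-C9 has covered 44% of the way to its product bond order, and C4-C8 has covered 55% of the way to its product bond order. On average the two forming and breaking bonds stand at 50% of their change in bond order. The step as a whole has a synchronicity of 0.88 at the transition state. The blind forecast that the transition state would be early does not hold: the transition state is central.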